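Bonds come first, and I read them off the drawn step: `Br[C:4]#[N+:1][O-:7].CC(=O)O[C:6]1=[CH:9]CCCC1>>CC(=O)O[C@:6]12CCCC[C@H:9]1[C:4](Br)=[N:1][O:7]2`. C4-C9 is a new bond. O7-C6 is a new bond. C9-C6 drops to a single bond. C4-N1 is drawn triple on the left and double on the right.

Now the atoms. C4 carries the bromine on both sides. C6 carries the ester oxygen on both sides, and C9 carries one hydrogen. N1 and O7 have formal charges on the left, plus and minus, and none on the right. Nothing leaves, so every atom of both molecules stands in the product. The drawn product has a new five-membered ring of C6, C9, C4, N1 and O7, fused at C9-C6 to the six-membered carbon ring.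

As drawn, from left to right, this step is a 1,3-dipolar cycloaddition of a nitrile oxide to an alkene.

At the saddle point, the reacting atoms form a ring of five atoms. I take that saddle point and the minima on both sides as optimised at B3LYP-D3(BJ)/def2-SVP, in the gas phase. Every other level is a single point on those geometries. So my questions are plain. How high is the barrier at each level? What is the reaction energy at each level? How far does each barrier stand from the reference?

The level is B3LYP-D3(BJ)/def2-SVP in the gas phase, the energies are given in electronic energy and a barrier is counted from the separated molecules, unless something else is named.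

I start with the barrier on the geometry's own level, where the calculation gives a 5.5 kcal/mol barrier at B3LYP-D3(BJ)/def2-SVP in the gas phase, in electronic energy, above the separated molecules. A single point on the same structures brings a 3.4 kcal/mol barrier at B3LYP-D3(BJ)/6-31G(d)//B3LYP-D3(BJ)/def2-SVP in the gas phase, in electronic energy, above the separated molecules. The next one returns an 8.6 kcal/mol barrier at B3LYP-D3(BJ)/def2-TZVP//B3LYP-D3(BJ)/def2-SVP in the gas phase, in electronic energy, above the separated molecules. I move on to another functional and find a 6.7 kcal/mol barrier at PBE0-D3(BJ)/def2-SVP//B3LYP-D3(BJ)/def2-SVP in the gas phase, in electronic energy, above the separated molecules. One more single point yields a 9.4 kcal/mol barrier at M06-2X/6-31G(d)//B3LYP-D3(BJ)/def2-SVP in the gas phase, in electronic energy, above the separated molecules. The series closes with a 14.3 kcal/mol barrier at M06-2X/def2-TZVP//B3LYP-D3(BJ)/def2-SVP in the gas phase, in electronic energy, above the separated molecules.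

Now the two ends of the path, in the same order. I begin with a reaction energy of -54.7 kcal/mol at B3LYP-D3(BJ)/def2-SVP in the gas phase, in electronic energy, between the separate, relaxed molecules of the two sides. Next stands a reaction energy of -59.9 kcal/mol at B3LYP-D3(BJ)/6-31G(d)//B3LYP-D3(BJ)/def2-SVP in the gas phase, in electronic energy, between the separate, relaxed molecules of the two sides. Then I write down a reaction energy of -50.6 kcal/mol at B3LYP-D3(BJ)/def2-TZVP//B3LYP-D3(BJ)/def2-SVP in the gas phase, in electronic energy, between the separate, relaxed molecules of the two sides. The step also has a reaction energy of -60.6 kcal/mol at PBE0-D3(BJ)/def2-SVP//B3LYP-D3(BJ)/def2-SVP in the gas phase, in electronic energy, between the separate, relaxed molecules of the two sides. I add a reaction energy of -66.4 kcal/mol at M06-2X/6-31G(d)//B3LYP-D3(BJ)/def2-SVP in the gas phase, in electronic energy, between the separate, relaxed molecules of the two sides. The series closes with a reaction energy of -57.7 kcal/mol at M06-2X/def2-TZVP//B3LYP-D3(BJ)/def2-SVP in the gas phase, in electronic energy, between the separate, relaxed molecules of the two sides.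

That leaves the shifts of the barrier, one level at a time. I take them in the same order.

With B3LYP-D3(BJ)/def2-SVP as the reference, B3LYP-D3(BJ)/6-31G(d)//B3LYP-D3(BJ)/def2-SVP gives a barrier, counted from the separated molecules, that is 2.1 kcal/mol lower, in electronic energy in the gas phase. Next, with B3LYP-D3(BJ)/def2-SVP as the reference, B3LYP-D3(BJ)/def2-TZVP//B3LYP-D3(BJ)/def2-SVP gives a barrier, counted from the separated molecules, that is 3.1 kcal/mol higher, in electronic energy in the gas phase. Then, with B3LYP-D3(BJ)/def2-SVP as the reference, PBE0-D3(BJ)/def2-SVP//B3LYP-D3(BJ)/def2-SVP gives a barrier, counted from the separated molecules, that is 1.2 kcal/mol higher, in electronic energy in the gas phase. On to the next one: with B3LYP-D3(BJ)/def2-SVP as the reference, M06-2X/6-31G(d)//B3LYP-D3(BJ)/def2-SVP gives a barrier, counted from the separated molecules, that is 3.9 kcal/mol higher, in electronic energy in the gas phase. I close the series here: with B3LYP-D3(BJ)/def2-SVP as the reference, M06-2X/def2-TZVP//B3LYP-D3(BJ)/def2-SVP gives a barrier, counted from the separated molecules, that is 8.8 kcal/mol higher, in electronic energy in the gas phase.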